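The cyano member: `C[C:8]1=[CH:5][CH2:3][S:9](=O)(=O)[CH2:6][CH:2]=[C:10]1C#N>>C/[C:8]([CH:5]=[CH2:3])=[C:10](\C#N)[CH:2]=[CH2:6].O=[S:9]=O`

The isopropyl member: `CC(C)[C:10]1=[CH:2][CH2:6][S:9](=O)(=O)[CH2:3][CH:5]=[C:8]1C>>CC(C)/[C:10](=[C:8](\C)[CH:5]=[CH2:3])[CH:2]=[CH2:6].O=[S:9]=O`

The two reactions drawn here belong to one class: read from left to right, each is a cheletropic loss of sulfur dioxide from a 2,7-dihydrothiepine 1,1-dioxide to a hexa-1,3,5-triene whose middle double bond is cis along the chain.

One change only: the group on C10, a cyano group in the cyano member and an isopropyl group in the isopropyl member. The rest of the two reactants is identical. Each is a seven-membered ring of one sulfur and six carbons, and the sulfur carries two oxygens. Going round the ring: S9, C3, C5, C8, C10, C2, C6, back to S9. C5-C8 and C10-C2 are the ring double bonds, and C8 carries a methyl group in both members.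

Both reactions break C3-S9 and C6-S9, and the drawing shows no new connection between atoms. The ring opens. C3-C5, C8-C10 and C2-C6 each rise to a double bond, while C5-C8 and C10-C2 each drop to a single bond.

C10 is on neither breaking bond: C2 stands between it and C6, and C8 and C5 stand between it and C3. It is, though, an atom of C8-C10 and C10-C2, so the changed group hangs on the shifting double-bond chain.

The products are sulfur dioxide and an open-chain triene with methylene ends at C3 and C6, the methyl group on C8 and the changed group on C10.

Two barriers that lie 1.0 kcal/mol or less apart count as too close to call; no structure is optimised anew in the solvent model: the geometries are the gas-phase ones; every barrier below is an electronic energy at B3LYP-D3(BJ)/def2-SVP; for either member a barrier is the height above the reactant at its lowest located minimum.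

The barriers in the gas phase are 21.3 kcal/mol for the cyano member and 24.1 kcal/mol for the isopropyl member; the gap is 2.8 kcal/mol, and the lower barrier is the cyano member's.

In a conductor-like polarizable continuum model of toluene one finds a barrier of 22.0 kcal/mol for the cyano member and of 24.7 kcal/mol for the isopropyl member, a gap of 2.7 kcal/mol with the cyano member as the lower.

Set against the gas phase, the conductor-like model of toluene moves the cyano member's barrier by +0.7 kcal/mol and the isopropyl member's by +0.6 kcal/mol; taken as the isopropyl member's barrier less the cyano member's, the gap is +2.8 kcal/mol in the gas phase and +2.7 kcal/mol in the conductor-like model of toluene, a move of 0.1 kcal/mol.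

For the 128 pairs counted in this class, which 92 reactions make up, barriers move by 0.7 kcal/mol in the median, gaps by 0.1 kcal/mol, each taken without its sign; in eight of ten pairs the gap moves by 0.3 kcal/mol at most; the order that is called in the gas phase, in 67 pairs, stands in the conductor-like model of toluene in 61, is turned round in none and is too close to call in 6; this pair is among those counted.

For a further pair of this class, the gap in the gas phase stands for the gap in the conductor-like model of toluene, give or take 0.3 kcal/mol in eight cases of ten; against a gap's 0.1 kcal/mol, a barrier's own median move is 0.7 kcal/mol: twice as much or more; these numbers leave aside how near the continuum model comes to the truth.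

Worked on this pair: a move of 0.1 kcal/mol, within the allowance of 0.3 kcal/mol; and the order stands: the lower barrier is the cyano member's in the gas phase and in the conductor-like model of toluene.

How often such an estimate holds was counted on some computed cases of the class; for further cases it may hold less often.

Outside that comparison, on the same geometries, the more reliable ωB97M-V/def2-TZVP gives gas-phase barriers of 37.7 kcal/mol for the cyano member and 41.4 kcal/mol for the isopropyl member.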